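Bonds to make and break in `[N-:7]=[N+:8]=[O:5].CCC[C:3](C)=[CH2:1]>>CCC[C@:3]1(C)[N:7]=[N:8][O:5][CH2:1]1`: O5-C1 forms at the methylene end of the alkene, N7-C3 forms at its substituted carbon, O5-N8 drops to a single bond, and C1-C3 drops to a single bond, with no bond breaking outright. The three-atom molecule is nitrous oxide, drawn with a formal negative charge on the end nitrogen N7, a formal positive charge on the central nitrogen N8, and O5 at the other end. The other molecule is a terminal alkene. Its C1 carries two hydrogens and nothing else, and C3 carries a methyl group and a propyl group. What is new in the product is an uncharged ring of five atoms, in which C1 now bears oxygen and C3 now bears nitrogen. C3 is drawn with a defined configuration.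

33 reactions that we have computed ourselves make up a card (a summary in numbers, counted over reactions of one class) of this reaction's class: each is, as drawn, a 1,3-dipolar cycloaddition of nitrous oxide to an alkene; all of them pair nitrous oxide with N-allylmaleimide, or a monosubstituted or 1,1-disubstituted alkene; of each the card counts the path that bonds the substituted carbon of the alkene to the nitrogen end of the dipole. Electronic energies throughout, at ωB97M-V/def2-TZVP//B3LYP-D3(BJ)/def2-SVP in the gas phase; barriers are measured from the separated molecules. Half of the card's barriers lie under 28.8 kcal/mol, half over it; the middle eight tenths reach from 27.2 kcal/mol to 31.8 kcal/mol. Estimating each member by the median of all the others gives a mean absolute error of 1.6 kcal/mol, and 73% of the members come out within two kcal/mol. The other members' median gives this reaction 28.8 kcal/mol. This reaction's barrier from the calculation itself is 30.0 kcal/mol. Among the card's barriers this one lies inside the span that holds eight of ten. The estimate missed by 1.2 kcal/mol, too low; that is smaller than the card's mean error of 1.6 kcal/mol. At the saddle point, for O5-C1 eight of ten of the card's reactions have 1.97 Å to 2.07 Å, the card estimates 2.01 Å, and the calculation gives 2.07 Å; for N7-C3 eight of ten of the card's reactions have 2.02 Å to 2.07 Å, the card estimates 2.05 Å, and the calculation gives 2.03 Å.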